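`C/[C:1](O)=[C:4](\[C:9](N)=O)[NH2:2]`

Which bonds change in this step, between which atoms, and how high is its barrier? The reacting atoms C1 and C4 are the two carbons of a carbon-carbon double bond, and what sits on them can be read from the drawing. C1 bears a methyl group and a hydroxyl group. C4 bears the amino nitrogen N2 and the carbonyl carbon C9 of a carboxamide group. The reaction as drawn is `C/[C:1](O)=[C:4](\[C:9](N)=O)[NH2:2]>>C[C:1](O)([C:9](N)=O)[C-:4]=[NH2+:2]`. The steps of its class are taken from two public data sets and computed anew: those in which the same pattern of bonds between the same elements forms, breaks and changes in order.

The reactant is an open chain and carries no formal charge. The step is a shift of the carboxamide group from C4 to the neighbouring carbon C1. The group stays whole, with its oxygen and its own amino nitrogen on C9 throughout. C9-C4 breaks and C9-C1 forms. C4-C1 drops to a single bond, and C4-N2 rises to a double bond. The methyl group, the hydroxyl group and the two hydrogens on N2 stay where they are. At the saddle point C1, C4 and C9 form a three-membered ring, with C4-N2 outside it.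

What is new in the product is the C9-C1 bond, which gives C1 four single bonds: to the methyl group, the hydroxyl group, C9 and C4. C4 now has two neighbours, C1 and N2, and a formal negative charge, while N2 bears a formal positive charge, and the molecule as a whole stays neutral.

Geometries from B3LYP-D3(BJ)/def2-SVP; on them electronic energies in the gas phase, barriers from the minimum at the reactant end of the path. This step's barrier is 61.3 kcal/mol at B3LYP/def2-SVP and 61.0 kcal/mol at B3LYP-D3(BJ)/def2-SVP: it moves by -0.3 kcal/mol. Among the 116 steps of its class computed alike the median move is -0.1 kcal/mol; between -0.6 kcal/mol and +0.3 kcal/mol lie eight of ten: this step lies inside that span. The class's median move, -0.1 kcal/mol, is small: what counts on a next step of this class computed alike is the allowance: the barrier at B3LYP/def2-SVP with the median added came within 0.5 kcal/mol of the barrier at B3LYP-D3(BJ)/def2-SVP in eight of ten or more of these steps. This step's own sum, 61.2 kcal/mol, misses its barrier at B3LYP-D3(BJ)/def2-SVP by 0.2 kcal/mol: within the allowance; taken as it is, the barrier at B3LYP/def2-SVP misses that at B3LYP-D3(BJ)/def2-SVP by 0.3 kcal/mol; this step is one of the 116 steps counted.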